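The five-membered ring of `COC(=O)c1ccc([C:9]2=[C:6](C#N)[C:3](=[O:5])[C:10](=[O:1])[O:4]2)cc1` holds O4, C9, C6, C3 and C10. C9, bonded to the ring oxygen O4, carries a benzene ring with a methyl ester group in the para position. C6, its neighbour across the ring double bond, carries a cyano group. C3 and C10 are adjacent carbonyl carbons, with O5 on C3 and O1 on C10, and C10 is also bonded to O4. The step as drawn is `COC(=O)c1ccc([C:9]2=[C:6](C#N)[C:3](=[O:5])[C:10](=[O:1])[O:4]2)cc1>>COC(=O)c1ccc([C:9]([C:6](C#N)=[C:3]=[O:5])=[O:4])cc1.[C-:10]#[O+:1]`.

As drawn, from left to right, this step is a loss of carbon monoxide from a furan-2,3-dione to an alpha-oxoketene.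

The bonds O4-C10 and C10-C3 break, and C10 leaves with O1 as carbon monoxide. In the drawn product, C10-O1 rises to a triple bond, O4-C9 rises to a double bond, C6-C9 drops to a single bond and C3-C6 rises to a double bond, which leaves C3 as the central carbon of the ketene.

From the structures one would expect the cyano group on C6 to help by conjugating into the forming ketene. The forecaster reasoned that the benzene ring on C9 would conjugate with the new ketone. It thought the two adjacent carbonyl groups would repel, and it judged that the ring bonds would cost less to break than those of a simple lactone. From these points the forecaster inferred a figure for the barrier. For the balance of the step, the forecaster reasoned that the loss of one carbon-carbon and one carbon-oxygen single bond would be set against the stronger bond of carbon monoxide and the new double bond of the ketene. It expected the step to cost energy overall.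

Unless something else is named, an energy here is an electronic energy at ωB97M-V/def2-TZVP on geometries from B3LYP-D3(BJ)/def2-SVP in the gas phase, and a barrier is counted from the reactant at its lowest located minimum.

The calculation finds a 28.9 kcal/mol barrier in electronic energy above the reactant at its lowest located minimum at ωB97M-V/def2-TZVP//B3LYP-D3(BJ)/def2-SVP in the gas phase. The blind forecast of 33.0 kcal/mol for the barrier in electronic energy above the reactant at its lowest located minimum at ωB97M-V/def2-TZVP//B3LYP-D3(BJ)/def2-SVP in the gas phase was 4.1 kcal/mol too high.

With zero-point energy included, the step shows a 25.9 kcal/mol barrier in electronic energy with zero-point energy above the reactant at its lowest located minimum at ωB97M-V/def2-TZVP//B3LYP-D3(BJ)/def2-SVP in the gas phase. As an enthalpy, the climb comes out as a 26.7 kcal/mol barrier in enthalpy above the reactant at its lowest located minimum at ωB97M-V/def2-TZVP//B3LYP-D3(BJ)/def2-SVP in the gas phase.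

The free energy of activation is the free-energy difference between the saddle point and the reactant, the quantity that enters the rate of a step through transition state theory. The harmonic treatment gives a 24.5 kcal/mol barrier in free energy (harmonic, 1 atm) above the reactant at its lowest located minimum at ωB97M-V/def2-TZVP//B3LYP-D3(BJ)/def2-SVP in the gas phase. With the low modes treated after Grimme, the figure is a 25.0 kcal/mol barrier in free energy (low modes after Grimme, 1 atm) above the reactant at its lowest located minimum at ωB97M-V/def2-TZVP//B3LYP-D3(BJ)/def2-SVP in the gas phase. A change of standard state brings a 24.5 kcal/mol barrier in free energy (harmonic, 1 M) above the reactant at its lowest located minimum at ωB97M-V/def2-TZVP//B3LYP-D3(BJ)/def2-SVP in the gas phase. Its counterpart for the low modes is a 25.0 kcal/mol barrier in free energy (low modes after Grimme, 1 M) above the reactant at its lowest located minimum at ωB97M-V/def2-TZVP//B3LYP-D3(BJ)/def2-SVP in the gas phase.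

What remains is where the step leads. The path ends with a reaction energy of 14.7 kcal/mol in electronic energy between the minima at the two ends of the path at ωB97M-V/def2-TZVP//B3LYP-D3(BJ)/def2-SVP in the gas phase. The calculation also holds a reaction energy of 23.6 kcal/mol in electronic energy between the minima at the two ends of the path at B3LYP-D3(BJ)/def2-SVP in the gas phase. A third figure is a reaction energy of 16.9 kcal/mol in electronic energy between the separate, relaxed molecules of the two sides at ωB97M-V/def2-TZVP//B3LYP-D3(BJ)/def2-SVP in the gas phase. The blind forecast of 6.0 kcal/mol for the reaction energy in electronic energy between the separate, relaxed molecules of the two sides at ωB97M-V/def2-TZVP//B3LYP-D3(BJ)/def2-SVP in the gas phase was 10.9 kcal/mol too low.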